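`C1CC(/[N:9]=[CH:5]/[C:6]2=[C:1]([CH3:7])CCC2)C1>>C1CC([NH:9]/[CH:5]=[C:6]2/CCC[C:1]2=[CH2:7])C1`

`Fc1ccccc1/[N:9]=[CH:5]/[C:6]1=[C:1]([CH3:7])CCC1>>Fc1ccccc1[NH:9]/[CH:5]=[C:6]1/CCC[C:1]1=[CH2:7]`

The two reactions drawn here belong to one class: read from left to right, each is a [1,5] sigmatropic shift of hydrogen from a methyl group, cis to the imine carbon and facing the lone pair of nitrogen, to the nitrogen of a 1-azadiene, giving a dienamine.

The single change between the two structures is the group on N9. The cyclobutyl member has a four-membered carbon ring there, bonded to N9 through one of its ring carbons. The 2-fluorophenyl member has a benzene ring there, with fluorine on the ring carbon next to the one bonded to N9. The rest of the drawing is identical in the two reactants.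

Each reactant is an imine and has a five-membered carbon ring with one double bond in it. C1 and C6 are the two ends of that ring double bond. C6 carries the imine carbon C5, which bears one hydrogen and is double-bonded to N9. C1 carries the methyl carbon C7, and H7 is one of its hydrogens.

In both reactions one bond forms and one breaks: H7-N9 forms and H7-C7 breaks. In the same step C5-N9 drops to a single bond, C1-C6 drops to a single bond, C6-C5 rises to a double bond and C7-C1 rises to a double bond.

The changed group stands on N9, a reacting atom that gains a bond. Each product is a dienamine: N9 bears the former H7, C5 and the group of its member, and C7 is a methylene end outside the ring.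

At 1.0 kcal/mol or less a gap counts as too close to call; for either member a barrier is the height above the reactant at its lowest located minimum; both kinds of energy rest on the geometries computed at B3LYP-D3(BJ)/def2-SVP, and the harmonic frequencies are computed there too; the level B3LYP-D3(BJ)/def2-SVP and the gas phase apply to every barrier here; the free energies are for 298.15 K, each molecule taken as an ideal gas at 1 atm.

In electronic energy, the cyclobutyl member has a barrier of 29.4 kcal/mol and the 2-fluorophenyl member one of 28.1 kcal/mol; the gap is 1.3 kcal/mol, and the lower barrier is the 2-fluorophenyl member's.

The barriers in free energy are 27.4 kcal/mol for the cyclobutyl member and 26.5 kcal/mol for the 2-fluorophenyl member: 0.9 kcal/mol apart, and so too close to call.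

With the change of the kind of energy the cyclobutyl member's barrier moves by -2.0 kcal/mol and the 2-fluorophenyl member's by -1.6 kcal/mol; taken as the 2-fluorophenyl member's barrier less the cyclobutyl member's, the gap is -1.3 kcal/mol in electronic energy and -0.9 kcal/mol in free energy, a move of 0.4 kcal/mol.

Taking the counted pairs of the class together, 97 pairs of 87 reactions, by size, the median move is 1.8 kcal/mol for a barrier and 0.3 kcal/mol for a gap, and eight gaps of ten move by 0.7 kcal/mol or less; where the gap is called in electronic energy, in 61 pairs, the order holds in free energy in 59, turns in none and is too close to call in 2; this pair is among those counted.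

Should a further pair of this class come up, carry the gap over from electronic energy to free energy unchanged and allow 0.7 kcal/mol, which covers eight cases of ten; a single barrier is another matter: its median move, 1.8 kcal/mol, is at least twice the gap's, 0.3 kcal/mol; how true the harmonic treatment is lies outside these numbers.

Worked on this pair: a move of 0.4 kcal/mol, within the allowance of 0.7 kcal/mol; the order of the two is called in electronic energy and too close to call in free energy.

How often such an estimate holds was counted on some computed cases of the class; for further cases it may hold less often.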